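The reaction `C1CC[CH:9]=[N+:2]([O-:8])C1.COC(=O)[C:1]#[N:4]>>COC(=O)[C:1]1=[N:4][C@@H:9]2CCCC[N:2]2[O:8]1` asks for two new bonds, C9-N4 and O8-C1, and breaks none outright. As drawn, from left to right, this step is a 1,3-dipolar cycloaddition of a nitrone to a cyano group. The nitrone is a six-membered ring made of N2, C9 and four methylene groups. C9 carries one hydrogen and is double-bonded to N2, and N2 bears a formal positive charge and the formally negative O8. The partner, methyl cyanoformate, has a methyl ester group on C1, and C1 is triply bonded to the terminal nitrogen N4. In the product, C9-N2 drops to a single bond and N4-C1 drops to a double bond, while N2 and O8 carry no formal charge. C9 is now a stereocentre, drawn as one configuration, with hydrogen, N2, N4 and a methylene carbon as its four substituents. The new five-membered ring runs through C1, N4, C9, N2 and O8, and it shares the C9-N2 edge with the six-membered ring. No structure was relaxed in a solvent model: each such model acts on the gas-phase geometries as they are; a barrier is counted from the separated molecules; barriers are told in electronic energy, at B3LYP-D3(BJ)/def2-SVP. From the gas phase to a conductor-like polarizable continuum model of toluene this step's barrier goes from 4.4 kcal/mol to 6.1 kcal/mol, a shift of +1.7 kcal/mol with the change of medium. Among the steps counted for the class, 56 in all, a median shift of +2.2 kcal/mol is found, and a span of +0.9 kcal/mol to +3.3 kcal/mol for eight of ten; this step is one of the counted; it lies within that span. With a further step of the class in view, to get the barrier in the conductor-like model of toluene, add 2.2 kcal/mol to the one in the gas phase; the margin that goes with the estimate is 1.3 kcal/mol, the span's greatest distance from the median; the margin is on the shift alone, not on how true the continuum model is; at 1.3 kcal/mol the margin is over half of the median's 2.2 kcal/mol: the rule says which way the barrier shifts rather than how far. Carried out on this step, the rule gives 4.4 kcal/mol plus 2.2 kcal/mol, that is 6.6 kcal/mol, and the calculation in the conductor-like model of toluene has 6.1 kcal/mol, and that leaves 0.5 kcal/mol, inside the margin; with nothing added the gap would be 1.7 kcal/mol.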